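Question: which bonds have to be made and broken in `C[C:9]#[N+:1][CH2-:5].CCN(C)[C:8]#[N:6]>>CCN(C)[C:8]1=[N:6][CH2:5][N:1]=[C:9]1C`, what do two calculations of its barrier give, and what does that say for a next step of its class?

As drawn, from left to right, this step is a 1,3-dipolar cycloaddition of a nitrile ylide to a cyano group.

Two bonds have to be made, C9-C8 and C5-N6, and no bond has to be broken outright. In the ylide `C[C:9]#[N+:1][CH2-:5]`, C9 carries a methyl group and is triply bonded to N1, which holds the formal positive charge. N1 is singly bonded to C5, a methylene end with the formal negative charge. In the partner `CCN(C)[C:8]#[N:6]`, the cyano carbon C8 is bonded to an amine nitrogen bearing one methyl and one ethyl group, and N6 is the terminal atom of the cyano group. As drawn, C8-N6 goes from a triple to a double bond, and the carbon-nitrogen bond of the ylide at C9 does the same. The product `CCN(C)[C:8]1=[N:6][CH2:5][N:1]=[C:9]1C` holds a new five-membered ring with no formal charge, in which C5 is a methylene group between N1 and N6.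

The geometries come from B3LYP-D3(BJ)/def2-SVP; the barriers, electronic energies in the gas phase, count from the separated molecules. From B3LYP/def2-SVP to B3LYP-D3(BJ)/def2-SVP this step's barrier goes from 12.2 kcal/mol to 5.5 kcal/mol: by -6.7 kcal/mol. In its class the 34 steps computed alike have a median move of -6.2 kcal/mol; eight of ten moves range from -8.2 kcal/mol to -5.1 kcal/mol: this step lies inside that span. For a next step computed alike expect the barrier at B3LYP-D3(BJ)/def2-SVP within 2.0 kcal/mol of its barrier at B3LYP/def2-SVP plus the class's median: in the class itself that held for eight of ten or more of the steps. Before anything is added, this step's two barriers stand 6.7 kcal/mol apart; after the median is added the sum, 6.0 kcal/mol, stands 0.5 kcal/mol away, within the allowance. This step belongs to the 34 steps counted.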